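The step as drawn is `C[CH2:1]C[C@H:2](C)[O:3]N>>C[C@@H:1]1C[C@@H:2]1C.N[OH:3]`. The class of this step gathers steps that start from one molecule, drawn from two public data sets and recomputed at one level, in each of which, as here, a carbon-carbon bond forms, a hydrogen-oxygen bond forms, a carbon-hydrogen bond breaks and a carbon-oxygen bond breaks. Of a structure only the changing bonds, and which of them have an atom in common, decide on membership; 10 non-hydrogen atoms is the largest member's size.

The bonds to be made are C2-C1 and O3-H1, and the bonds to be broken are C1-H1 and C2-O3. The reactant is a neutral alkoxyamine built on an open chain of five carbon atoms. C2 carries the oxygen O3, a methyl group and one hydrogen atom, and O3 in turn carries an amino group. One methylene carbon links C2 to C1. C1 carries a methyl group of its own and two hydrogen atoms, one of which is H1. C2 is drawn with a defined configuration and C1 with none. At the saddle point C1, C2, O3 and H1 form a ring of four atoms. In the hydrocarbon product the new bond C2-C1 closes a three-membered ring with the methylene carbon, giving a dimethylcyclopropane in which C1 and C2 each bear one methyl group and one hydrogen atom, both with a defined configuration. The other product is neutral hydroxylamine, in which O3 bears the amino group and the former H1.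

One level throughout, B3LYP-D3(BJ)/def2-SVP, gas phase, geometries and harmonic frequencies included; in this class one molecule passes through the saddle point; each barrier is taken from the minimum at the reactant end of the path. At absolute zero the vibrations still hold energy, the zero-point energy; its change up to the saddle point corrects the electronic barrier. This step's barrier: 84.0 kcal/mol in electronic energy, 77.6 kcal/mol with zero-point energy; the correction is -6.4 kcal/mol. 34 steps counted for the class: a median correction of -5.5 kcal/mol, four in five between -6.7 kcal/mol and -3.9 kcal/mol; this step's correction lies inside that range. The rule to carry over: electronic barrier less 5.5 kcal/mol gives the barrier with zero-point energy, within 1.6 kcal/mol for at least four in five counted steps. What the median correction gives here, 78.5 kcal/mol, misses the computed 77.6 kcal/mol by 0.9 kcal/mol: inside the margin.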